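A: Every bond stays in place across this step, and start and end are drawn alike: `c1ccccc1-c1c([c:3]([n:6](-[c:8]2[c:7]3c(nc[cH:1]2)ccc[cH:4]3)[n:5]1)[CH3:9])CC(O)=O`.

B: The moving part is N6-C8, which joins a pyrazole nitrogen to a quinoline carbon. The pyrazole also carries a phenyl ring beside N5 and an acetic acid arm on the carbon between that ring's carbon and C3.

A: The step is a biaryl-type turn through the plane.

B: Of the four atoms beside the axis, N5 is bare, C3 bears a methyl group, C1 bears a hydrogen and C7 belongs to a fused ring.

A: The neural network potential OrbMol v2 yielded coordinates and energies.

B: The forecaster read each ring as having a single crowded flank: the methyl on C3, held in place by the neighbouring acetic acid arm, and the peri hydrogen H4 reaching out from C7. It judged that these groups pushed the rings far from coplanar at rest, with little conjugation across the bond to resist them. It took the specified passage as the gentler of the planar routes, pairing the methyl with the ordinary hydrogen H1 and setting H4 against the lone pair of N5, a mild contact. It reasoned that the pyrazole splayed its outer angles and eased the methyl contact, though some clash with H1 remained. It supposed that in-plane bending at C8 and N6 and a turn of the methyl group would absorb that clash, while regained conjugation repaid a little of the cost. It settled on a moderate barrier dominated by the methyl side.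

A: Which atoms meet in the calculated passage?

B: At the saddle point C3 faces C1 and N5 faces C7.

A: A second flat form, C3 beside C7, was left out.

B: At the transition state, where C3 meets C1, H9···H1 is down to 2.00 Å. Where N5 passes C7, N5···H4 closes to 2.08 Å in the transition structure.

A: What happens to the ring planes across the turn?

B: Before the turn the angle between the two ring planes is about 55°, at the saddle point 0°, after the turn about 60°. The torsion C3-N6-C8-C7 is 180° at the transition state.

A: And what happens to the moving bond and its surroundings?

B: N6-C8 runs from 1.42 Å before the turn to 1.43 Å in the transition state and to 1.42 Å after the turn. The angle C3-N6-C8 goes from 127° before the turn to 130° at the transition state and to 127° after the turn.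

A: What does the passage cost?

B: Numbers mean gas-phase electronic energy, counted from the first minimum.

A: The calculation puts the step at a 7.9 kcal/mol barrier.

B: The barrier belongs to one initial conformer.

A: How do the two ends compare?

B: The end lies at 0.2 kcal/mol against the start, which counts as level.

A: The potential was built to copy ωB97M-V with def2-TZVPD.

B: How did the forecast fare?

A: On the barrier the forecaster offered 7.0 kcal/mol, which is 0.9 kcal/mol too low. The forecast of 72° for the twist at the start was about 17° too wide.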